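`C[CH:9](N)[C:6]#[C:4][NH2:1]`

Let us start with the bonds. C9-H9 breaks and C6-H9 forms: H9 leaves the carbon that bears the methyl and the amino group and lands on the neighbouring alkyne carbon. That is all that is made or broken in `C[CH:9](N)[C:6]#[C:4][NH2:1]>>C/[C:9](N)=[CH:6]/[C-:4]=[NH2+:1]`. Around this hop the drawing is rearranged. C9-C6 rises to a double bond, C6-C4 drops to a single bond, and N1-C4 rises to a double bond, which leaves a formal negative charge on C4 and a formal positive charge on N1 in `C/C(N)=C/[C-]=[NH2+]`.

At the saddle point C9, H9 and C6 form a ring of three atoms. C4 and N1 lie outside that ring, although their bond changes in the same step.

Now we need a convention for energies, and we write it on the board once: unless something else is named, an energy here is an electronic energy at B3LYP-D3(BJ)/def2-SVP in the gas phase, and a barrier is counted from the minimum at the reactant end of the path. The saddle point and the minima on both sides of it were optimised there, and the other levels are single points on those structures.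

How high is the climb for this hydrogen shift, and how does the number depend on the level we quote? For the starting value we have a 47.5 kcal/mol barrier in electronic energy above the minimum at the reactant end of the path at B3LYP-D3(BJ)/def2-SVP in the gas phase. Next on the board we write a 53.8 kcal/mol barrier in electronic energy above the minimum at the reactant end of the path at M06-2X/def2-TZVP//B3LYP-D3(BJ)/def2-SVP in the gas phase. The third entry is a 51.2 kcal/mol barrier in electronic energy above the minimum at the reactant end of the path at ωB97M-V/def2-TZVP//B3LYP-D3(BJ)/def2-SVP in the gas phase.

What does the step return once H9 has arrived on C6? The geometry's own level yields a reaction energy of -9.7 kcal/mol in electronic energy between the minima at the two ends of the path at B3LYP-D3(BJ)/def2-SVP in the gas phase. Beside it we put a reaction energy of -3.4 kcal/mol in electronic energy between the minima at the two ends of the path at M06-2X/def2-TZVP//B3LYP-D3(BJ)/def2-SVP in the gas phase. The last of the three is a reaction energy of -6.4 kcal/mol in electronic energy between the minima at the two ends of the path at ωB97M-V/def2-TZVP//B3LYP-D3(BJ)/def2-SVP in the gas phase.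

Back to the barrier, now as differences against the starting value. In electronic energy in the gas phase, the change from B3LYP-D3(BJ)/def2-SVP to M06-2X/def2-TZVP//B3LYP-D3(BJ)/def2-SVP raises the barrier, counted from the minimum at the reactant end of the path, by 6.3 kcal/mol. In electronic energy in the gas phase, the change from B3LYP-D3(BJ)/def2-SVP to ωB97M-V/def2-TZVP//B3LYP-D3(BJ)/def2-SVP raises the barrier, counted from the minimum at the reactant end of the path, by 3.7 kcal/mol.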